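`Fc1ccc([N:1]=[N+:6]=[N-:8])cc1.CC(C)[C:3]#[C:7]C`

Two bonds have to be made, N1-C3 and N8-C7, and a sceptic starts by checking that the drawing really asks for them. Here is the reaction as drawn: `Fc1ccc([N:1]=[N+:6]=[N-:8])cc1.CC(C)[C:3]#[C:7]C>>CC(C)[c:3]1[n:1](-c2ccc(F)cc2)[n:6][n:8][c:7]1C`. As drawn, from left to right, this step is a 1,3-dipolar cycloaddition of an azide to an alkyne.

Read the left side atom by atom. N1 is the azide nitrogen that carries the fluorophenyl ring, N6 is the central nitrogen with the formal positive charge, and N8 is the terminal nitrogen with the formal negative charge. In the alkyne, C3 bears the isopropyl group, C7 bears the methyl group, and C3-C7 is drawn as a triple bond. Now the right side. N1 still carries the fluorophenyl ring, C3 still bears the isopropyl group, C7 still bears the methyl group, and the atoms C3, N1, N6, N8 and C7 are linked in one ring of five. N1-C3 closes one side of that ring and N8-C7 closes the other. The carbon with the isopropyl group is thus bonded to the nitrogen with the fluorophenyl ring, and the carbon with the methyl group to the terminal nitrogen. The chain N1, N6, N8 stays connected on both sides of the arrow, and so does the pair C3, C7.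

Distances and energies have to come from the calculation. The level is B3LYP-D3(BJ)/def2-SVP in the gas phase, the energies are given in electronic energy and a barrier is counted from the complex of the two partners, unless something else is named. By bond order is meant the Wiberg bond order in the IAO basis.

Take the atoms that have to bond: how far apart do N1 and C3 stand, and N8 and C7? The point at 25% of the stretch of the path in which the bonds change has an electronic energy at B3LYP-D3(BJ)/def2-SVP in the gas phase of 22.5 kcal/mol above the complex of the two partners, with 2.32 Å for N1-C3 (bond order 0.22), 2.09 Å for N8-C7 (0.32).

Where, then, does the transition state lie? The transition state comes at 26% of the stretch of the path in which the bonds change.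

How high does it stand? The calculation gives a barrier that comes to 22.5 kcal/mol above the complex of the two partners, in electronic energy at B3LYP-D3(BJ)/def2-SVP in the gas phase. Beside it stands a barrier that comes to 26.8 kcal/mol above the complex of the two partners, in electronic energy at ωB97M-V/def2-TZVP//B3LYP-D3(BJ)/def2-SVP in the gas phase.

How far have the forming bonds come at that transition state? The two forming bonds have made 22% of their change in bond order at the transition state, on average: by that measure (under 40% early, over 60% late) it is early; where it lies on the way, in per cent of the stretch, is another measure. The path runs in one stage.

Back to the same two pairs of atoms, N1 and C3, N8 and C7: what stands between them further along? The point at 49% of the stretch of the path in which the bonds change has an electronic energy at B3LYP-D3(BJ)/def2-SVP in the gas phase of 12.5 kcal/mol above the complex of the two partners, with 2.10 Å for N1-C3 (bond order 0.51), 1.70 Å for N8-C7 (0.77). The path goes on beyond the point at 49% of that stretch: the energy there is still 72.6 kcal/mol above the minimum at the product end of the path. The step as a whole comes with a -60.1 kcal/mol reaction energy between the minima at the two ends of the path, in electronic energy at B3LYP-D3(BJ)/def2-SVP in the gas phase.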